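`O=C[N:8]1C[C@@H:6]1[CH3:2]`

I start with the ring of atoms in which the bonds change. At the saddle point the reacting atoms C2, C6 and N8 form a ring of three. I write the step out to keep the labels straight: `O=C[N:8]1C[C@@H:6]1[CH3:2]>>O=C[N+:8]1([CH3:2])C[CH-:6]1`.

Now I read the reactant, `O=C[N:8]1C[C@@H:6]1[CH3:2]`. N8 sits in a three-membered ring with C6 and a methylene carbon. N8 also carries the formyl group. C6 carries the methyl carbon C2. That is all I need.

Now the product, `O=C[N+:8]1([CH3:2])C[CH-:6]1`. The methyl carbon C2 is on N8. N8 bears a formal positive charge. C6 has given up its methyl group and bears a formal negative charge. The small ring is still drawn closed.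

So the bookkeeping is short. C2-C6 breaks. C2-N8 forms. The methyl group walks from a carbon to the neighbouring nitrogen. Two neutral atoms become a pair of opposite formal charges side by side.

I commit to that picture and move on to the energies. I need a convention, and I fix it now: energies are given in electronic energy at B3LYP-D3(BJ)/def2-SVP in the gas phase, unless something else is named, and a barrier is counted from the minimum at the reactant end of the path. The saddle point and the minima on both sides were optimised at B3LYP-D3(BJ)/def2-SVP. Every other level is a single point on those geometries.

What is open? How high is the climb to this saddle point? What does each of the other levels make of it? How does the product end compare with the reactant end at each level? How much does the barrier move against the level of the geometries?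

Barriers come before anything else. The calculation finds that with the saddle point and the minima on both sides kept as optimised at B3LYP-D3(BJ)/def2-SVP, the barrier in electronic energy above the minimum at the reactant end of the path in the gas phase comes to 111.9 kcal/mol at B3LYP/def2-SVP, 111.4 kcal/mol at M06-2X/def2-TZVP, 110.0 kcal/mol at ωB97M-V/def2-TZVP and 110.8 kcal/mol at B3LYP-D3(BJ)/def2-SVP.

Next the reaction energies, in the same order of levels. For the functional taken bare, the calculation gives a reaction energy of 66.3 kcal/mol in electronic energy between the minima at the two ends of the path at B3LYP/def2-SVP//B3LYP-D3(BJ)/def2-SVP in the gas phase. With the geometry's own level it gives a reaction energy of 65.0 kcal/mol in electronic energy between the minima at the two ends of the path at B3LYP-D3(BJ)/def2-SVP in the gas phase. Then comes a reaction energy of 63.8 kcal/mol in electronic energy between the minima at the two ends of the path at M06-2X/def2-TZVP//B3LYP-D3(BJ)/def2-SVP in the gas phase. The remaining level yields a reaction energy of 63.1 kcal/mol in electronic energy between the minima at the two ends of the path at ωB97M-V/def2-TZVP//B3LYP-D3(BJ)/def2-SVP in the gas phase.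

Now the shifts. I take the dispersion term on its own: at B3LYP-D3(BJ)/def2-SVP, in electronic energy, the D3(BJ) dispersion term lowers the barrier, counted from the minimum at the reactant end of the path, by 1.1 kcal/mol. Then I change the functional and the basis set, and the calculation finds that going from B3LYP-D3(BJ)/def2-SVP to M06-2X/def2-TZVP//B3LYP-D3(BJ)/def2-SVP, in electronic energy in the gas phase, moves the barrier, counted from the minimum at the reactant end of the path, by 0.7 kcal/mol, which counts as about the same. For the other change of level, going from B3LYP-D3(BJ)/def2-SVP to ωB97M-V/def2-TZVP//B3LYP-D3(BJ)/def2-SVP, in electronic energy in the gas phase, moves the barrier, counted from the minimum at the reactant end of the path, by 0.8 kcal/mol, which counts as about the same.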